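Two bonds have to be made in `C[N+:3](=[CH2:6])[N-:4]C(=O)C(F)(F)F.FC(F)(F)C[C:2]#[CH:1]>>C[N:3]1[CH2:6][C:2](CC(F)(F)F)=[CH:1][N:4]1C(=O)C(F)(F)F`: C6-C2 and N4-C1, and none is broken outright. C6-N3, drawn double on the left, drops to a single bond. C2-C1, drawn triple on the left, stands double on the right. As drawn, from left to right, this step is a 1,3-dipolar cycloaddition of an azomethine imine to an alkyne. In the azomethine imine, N3 bears the formal positive charge and a methyl group, while N4 bears the formal negative charge and the trifluoroacetyl group. On the alkyne, C2 carries the methylene link to the trifluoromethyl group and C1 carries a hydrogen. The bond between N3 and N4 stays in place, and the product holds a five-membered ring of N3, C6, C2, C1 and N4.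

The saddle point and the minima on both sides were optimised at B3LYP-D3(BJ)/def2-SVP; each other level below is a single point on those structures. How high is the barrier to making C6-C2 and N4-C1? And how far does that number differ from one level to another? What follows is electronic energy at B3LYP-D3(BJ)/def2-SVP in the gas phase, with each barrier counted from the separated molecules, wherever nothing else is named.

Three further levels stand beside the geometry's own. The first keeps its basis set and exchanges its functional, and with B3LYP-D3(BJ)/def2-SVP as the reference, PBE0-D3(BJ)/def2-SVP//B3LYP-D3(BJ)/def2-SVP moves the barrier, counted from the separated molecules, by no more than 0.6 kcal/mol, in electronic energy in the gas phase: the two values count as about the same. The second keeps that new functional and exchanges the basis set, and with B3LYP-D3(BJ)/def2-SVP as the reference, PBE0-D3(BJ)/def2-TZVP//B3LYP-D3(BJ)/def2-SVP gives a barrier, counted from the separated molecules, that is 4.2 kcal/mol higher, in electronic energy in the gas phase. The third pairs another functional with that same basis set, and with B3LYP-D3(BJ)/def2-SVP as the reference, M06-2X/def2-TZVP//B3LYP-D3(BJ)/def2-SVP gives a barrier, counted from the separated molecules, that is 7.8 kcal/mol higher, in electronic energy in the gas phase.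

Now the barriers themselves, in that order. At the geometry's own level, the saddle point carries a barrier of 5.6 kcal/mol at B3LYP-D3(BJ)/def2-SVP in the gas phase, in electronic energy, above the separated molecules. The first single point assigns the step a barrier of 5.0 kcal/mol at PBE0-D3(BJ)/def2-SVP//B3LYP-D3(BJ)/def2-SVP in the gas phase, in electronic energy, above the separated molecules. The second yields a barrier of 9.8 kcal/mol at PBE0-D3(BJ)/def2-TZVP//B3LYP-D3(BJ)/def2-SVP in the gas phase, in electronic energy, above the separated molecules. The third gives the same saddle point a barrier of 13.4 kcal/mol at M06-2X/def2-TZVP//B3LYP-D3(BJ)/def2-SVP in the gas phase, in electronic energy, above the separated molecules.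

The two ends of the path remain: how far below the separated reactants does the product lie? For the geometry's own level, the calculation has a reaction energy of -62.6 kcal/mol at B3LYP-D3(BJ)/def2-SVP in the gas phase, in electronic energy, between the separate, relaxed molecules of the two sides, and for the first single point, a reaction energy of -71.4 kcal/mol at PBE0-D3(BJ)/def2-SVP//B3LYP-D3(BJ)/def2-SVP in the gas phase, in electronic energy, between the separate, relaxed molecules of the two sides. The other two single points give a reaction energy of -63.9 kcal/mol at PBE0-D3(BJ)/def2-TZVP//B3LYP-D3(BJ)/def2-SVP in the gas phase, in electronic energy, between the separate, relaxed molecules of the two sides and a reaction energy of -56.6 kcal/mol at M06-2X/def2-TZVP//B3LYP-D3(BJ)/def2-SVP in the gas phase, in electronic energy, between the separate, relaxed molecules of the two sides.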